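I start with what is drawn. The reactant is `CC[C@@H](O)CC#N`, with labels `CC[C@@H](O)[CH2:9][C:1]#[N:8]`. C9 is a methylene carbon. On one side it carries the cyano group, through C1. On the other side it is joined to the stereocentre, which bears the hydroxyl group and an ethyl group. N8 is the outer end of the triple bond. The product is `CC[C@@H](O)[CH2:9][N+:8]#[C-:1]`. Here C9 is joined to N8, N8 has a formal positive charge and C1 a formal negative one. The triple bond between C1 and N8 is drawn on both sides.

So the bookkeeping is short. C9-C1 breaks. C9-N8 forms. C9, C1 and N8 make a ring of three atoms at the saddle point. The methylene carbon slides from one end of the cyano group to the other. Nothing else in the skeleton is redrawn.

Now the forecast, made from the structures alone. The forecaster treated the hydroxyl and ethyl groups as spectators that should hardly touch the numbers. It read the step as the reverse of the rearrangement of the isocyano compound to the cyano compound. It expected the barrier from the cyano side to be the barrier of that reverse direction plus the energy gap between the two isomers, and committed to a value on that basis. For the geometry it expected C9 to bridge C1 and N8, with both partial bonds stretched beyond ordinary single bonds. Since it took this direction to cost energy, it reasoned that the transition state should be late, lying toward the isocyano side. It therefore expected the forming bond to be somewhat shorter than the breaking one, and saw nothing about a primary carbon that should move the distances from its usual picture of such a bridge.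

Next, what the calculation gives. The level is B3LYP-D3(BJ)/def2-SVP, in gas phase. I look at geometry to begin with. The ends of the path show C9-C1 at 1.46 Å at the reactant end of the path and C9-N8 at 1.42 Å at the product end of the path. The saddle point shows C9-N8 at 1.83 Å and C9-C1 at 1.79 Å at the transition state. I check the bond orders there: the Wiberg bond order (IAO basis) of C9-C1 at the transition state, 0.54, is larger than that of C9-N8, 0.47. As progress, C9-N8 has come 45% of the way from its reactant to its product Wiberg bond order at the transition state, and C9-C1 has come 50% of the way from its reactant to its product Wiberg bond order. The saddle point also has a mean progress of 48% over the two forming and breaking bonds (by Wiberg bond order) and a synchronicity of 0.94 at the transition state. On the course of the path, the path runs in one stage. The mode across the top is a single imaginary frequency of 446i cm-1.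

Then the energies. This level gives a barrier of 64.7 kcal/mol in electronic energy above the minimum at the reactant end of the path. It also gives a reaction energy of 20.4 kcal/mol in electronic energy.

Now I go through the guesses, one at a time. On the energy: the forecast of 62.0 kcal/mol for the barrier in electronic energy came out 2.7 kcal/mol too low. On the new bond: the blind forecast of 1.82 Å for C9-N8 at the transition state came out 0.01 Å too short, which counts as a hit. On the old bond: the forecast of 1.90 Å for C9-C1 came out 0.11 Å too long, which counts as a hit. On where the saddle point lies along the path: the blind forecast that the transition state would be late does not hold: the transition state is central.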